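The groups at the reacting atoms are what I read off this drawing: a phenoxy group on one alkyne carbon, a methylene group on the other, and a vinyl group on the ether oxygen attached to that methylene. Drawn out, the step is `c1ccc(O[C:6]#[C:2][CH2:8][O:9][CH:4]=[CH2:1])cc1>>c1ccc(O[C:6]([CH2:1][CH:4]=[O:9])=[C:2]=[CH2:8])cc1`. As drawn, from left to right, this step is a propargyl Claisen-type [3,3]-sigmatropic rearrangement to an allene.

The reactant is an open chain with a phenyl ring at one end. Going along it from that ring, the phenoxy oxygen is bonded to C6, C6 is triply bonded to C2, and C2 carries the methylene carbon C8. C8 is bonded to the ether oxygen O9, and O9 carries the vinyl group. In that vinyl group C4 is the inner carbon, holding one hydrogen, and C1 is the terminal carbon, holding two. C6 holds no hydrogen. The phenyl ring takes no part in the bond changes; its link to the reacting atoms is the oxygen on C6.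

The new carbon-carbon bond is C1-C6, which forms between the vinyl terminus and the alkyne carbon bearing the phenoxy group. O9-C8 breaks. C4-O9 rises to a double bond and C1-C4 drops to a single bond. C8-C2 rises to a double bond, and C2-C6 goes from a triple to a double bond. At the saddle point the reacting atoms C1, C4, O9, C8, C2 and C6 form a ring of six atoms.

The product is new in two places: an aldehyde at C4, and an allene running through C6, C2 and C8, with C8 as its terminal methylene. C6 now bears the phenoxy group and the arm through C1 that ends in the aldehyde.

Electronic energies in the gas phase, barriers from the reactant at its lowest located minimum; both levels on geometries from B3LYP-D3(BJ)/def2-SVP. -0.9 kcal/mol: by so much this step's barrier moves from B3LYP-D3(BJ)/def2-SVP, 25.6 kcal/mol, to B3LYP-D3(BJ)/def2-TZVP, 24.7 kcal/mol. That move has a median of -1.1 kcal/mol in its class (112 steps computed alike) and runs from -1.8 kcal/mol to +0.3 kcal/mol in eight of ten: this step lies inside that span. Add the class's median to a barrier at B3LYP-D3(BJ)/def2-SVP: in eight of ten or more of these steps the sum lay within 1.4 kcal/mol of the barrier at B3LYP-D3(BJ)/def2-TZVP; on a next step of the class allow for as much. On this step itself 25.6 kcal/mol with the median added gives 24.5 kcal/mol, 0.2 kcal/mol from the 24.7 kcal/mol at B3LYP-D3(BJ)/def2-TZVP: within that allowance; without the median added the miss is 0.9 kcal/mol; this step is one of the 112 steps counted.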